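`C/[N:4]=[N+:1](/C)[O-:2].CO[CH:6]=[CH2:5]`

Let us begin with what stays the same in both reactions. You have the same partner each time, `C/[N:4]=[N+:1](/C)[O-:2]`, with N4 doubly bonded to N1 and O2 sitting on N1, and it meets a carbon-carbon double bond between C5 and C6. C5 is a bare methylene end in both. Read the labels in `C/[N:4]=[N+:1](/C)[O-:2].CO[CH:6]=[CH2:5]>>CO[C@H:6]1[N:4](C)[N:1](C)[O:2][CH2:5]1` and you see the step. N4-C6 forms and O2-C5 forms. N4-N1 drops to a single bond. C6-C5 drops to a single bond. The product is a five-membered ring of C6, N4, N1, O2 and C5.

What is changed? One group, and it stands on C6, an atom that gains a bond. The methoxy member carries the methoxy group there, `C=COC`, and the methoxycarbonyl member carries the ester group, `C=CC(=O)OC`. The change sits right on a reacting atom.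

Now you have questions to put. What does this swap do to the barrier? What happens to the bond at C6? And what happens at C5, the end that carries no group?

Before we talk energies, one convention: barriers are counted from the separated molecules; unless something else is named they are given in electronic energy, in the gas phase, at ωB97M-V/def2-TZVP//B3LYP-D3(BJ)/def2-SVP. Each member's transition state is the exo one; the endo paths are not compared here. In the calculation, going from the methoxy member to the methoxycarbonyl member lowers the barrier in electronic energy above the separated molecules at ωB97M-V/def2-TZVP//B3LYP-D3(BJ)/def2-SVP in the gas phase by 8.3 kcal/mol, from 33.3 kcal/mol to 25.0 kcal/mol. How far does that gap hang on the method? The barrier in electronic energy above the separated molecules at B3LYP-D3(BJ)/def2-SVP in the gas phase for the methoxy member, 27.6 kcal/mol, is higher than that for the methoxycarbonyl member, 19.9 kcal/mol.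

Now look at each transition state in turn, with a second convention for measuring progress: the bond orders are of Wiberg's kind, in the IAO basis, at B3LYP-D3(BJ)/def2-SVP. The group stands on C6. The bond to ask about now is N4-C6. How long is it in the two optimised structures? N4-C6 at the transition state of the methoxy member, 2.13 Å, is shorter than that bond at the transition state of the methoxycarbonyl member, 2.20 Å. And how far has it come in bond order? The share of its change in bond order that N4-C6 has made at the transition state of the methoxy member, 44%, and that at the transition state of the methoxycarbonyl member, 40%, are about the same.

Then you cross to the other end of the double bond, to the atom with two hydrogens. The bond there is O2-C5. What length does it have? O2-C5 at the transition state of the methoxy member, 1.93 Å, is longer than that bond at the transition state of the methoxycarbonyl member, 1.81 Å. And its share of the change in bond order? The share of its change in bond order that O2-C5 has made at the transition state of the methoxycarbonyl member, 57%, is larger than that at the transition state of the methoxy member, 49%.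

How do the two new bonds stand against each other within one member? Take the methoxy member: at the transition state of the methoxy member, O2-C5 and N4-C6 are about equally far along. Where on the path do the two transition states lie? The transition state is central in both members.

Where does the step end, once the ring is closed? For the finished products, the calculation finds that the reaction energy in electronic energy between the separate, relaxed molecules of the two sides at ωB97M-V/def2-TZVP//B3LYP-D3(BJ)/def2-SVP in the gas phase for the methoxycarbonyl member, -14.5 kcal/mol, is higher than that for the methoxy member, -17.5 kcal/mol.

Does the barrier go along with the O2-C5 distance at the transition state?

In this pair the lower barrier in electronic energy above the separated molecules at ωB97M-V/def2-TZVP//B3LYP-D3(BJ)/def2-SVP in the gas phase goes with the shorter O2-C5 distance at the transition state.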